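In `C[C:4]#[N+:1][N-:2]/[C:5](C)=[C:8](/Cl)[CH3:3]>>C/[CH:4]=[N:1]/[N:2]=[C:5](/C)[C:8](Cl)=[CH2:3]`, C4 carries a methyl group, C5 carries another, and C8 bears a chlorine atom beside the methyl carbon C3.

The step drawn here, read from left to right, is a [1,6] shift of hydrogen from a methyl group, cis to the dipole on the far carbon of the vinyl group, to the nitrile carbon of an N-vinyl nitrile imine, giving an azine.

This shift is one of two rival steps of this nitrile imine, and this calculation does not show it to beat the other, ring closure to a 4H-pyrazole.

What is the molecule on the left? It is an open chain with two formal charges, positive on N1 and negative on N2. C4 is triple-bonded to N1, and N2 is joined to C5, which is double-bonded to C8.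

What is the molecule on the right? It is a neutral azine, with no formal charges. C4 now bears the former H3 beside its methyl group, and C5 carries a chlorine-bearing vinyl group with C3 as its methylene end.

Which bonds differ between the two sides? H3-C4 forms and H3-C3 breaks, as H3 passes from C3 to C4. C3-C8 rises to a double bond, C5-N2 rises to a double bond, and C8-C5 drops to a single bond. N1-C4 is drawn triple in the reactant and double in the product.

All energies are electronic energies in the gas phase; both levels are run on one set of geometries, from B3LYP-D3(BJ)/def2-SVP; each reaction energy is taken between the reactant and the product, each at its lowest located minimum.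

For this step the calculation gives a reaction energy of -17.0 kcal/mol at B3LYP-D3(BJ)/def2-SVP and of -23.1 kcal/mol at ωB97M-V/def2-TZVP; the shift is -6.1 kcal/mol.

In this class, with 99 steps counted, the same change of level shifts the reaction energy by -7.2 kcal/mol in the median, by -8.6 kcal/mol to -5.9 kcal/mol in eight of ten; not among those counted, this step lies inside that span.

Given a further step of the class, take 7.2 kcal/mol off the value at B3LYP-D3(BJ)/def2-SVP, and the result estimates that step's reaction energy at ωB97M-V/def2-TZVP; 1.4 kcal/mol is the margin (how far that span reaches from its median); it is the shift's spread that the margin measures: how near either level comes to the true value is another matter.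

Applied to this step, the rule turns -17.0 kcal/mol into -24.2 kcal/mol (less 7.2 kcal/mol), where ωB97M-V/def2-TZVP gives -23.1 kcal/mol; the two values lie 1.1 kcal/mol apart, inside the margin; without the median shift the two values lie 6.1 kcal/mol apart.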